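In the reaction as drawn, `CC[C:8]1=[CH:5][C:3](=O)[C@H:4]1[Si](C)(C)C>>CC/[C:8]([CH:5]=[C:3]=O)=[CH:4]/[Si](C)(C)C`, a trimethylsilyl group and a hydrogen sit on C4, an ethyl group sits on C8, a hydrogen sits on C5, and a carbonyl oxygen sits on C3. As drawn, from left to right, this step is an electrocyclic ring opening of a cyclobutenone to a vinylketene.

The reactant `CC[C:8]1=[CH:5][C:3](=O)[C@H:4]1[Si](C)(C)C` has a four-membered ring of carbon atoms, with C3, C5, C8 and C4 in sequence around it. C3 is the carbonyl carbon, with single bonds to C5 and to C4. C5-C8 is the carbon-carbon double bond of the ring, with the hydrogen on C5 and the ethyl group on C8. C4 is the saturated ring carbon and the one stereocentre of the molecule; it is joined to C8 by a single bond, and its silyl group stands next to the carbonyl carbon.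

All four ring bonds change between the two structures. C3-C4 breaks, and the ring is gone. C3-C5 rises to a double bond. C8-C4 rises to a double bond. C5-C8 drops to a single bond.

The product `CC/[C:8]([CH:5]=[C:3]=O)=[CH:4]/[Si](C)(C)C` is an open chain with two new double bonds. C3 now bears two double bonds, one to its oxygen and one to C5, and this is the ketene unit. C4 now bears its silyl group and hydrogen at the end of an alkene and is no longer a stereocentre. The new alkene is drawn with the silyl group trans to the ethyl group on C8.

Electronic energies in the gas phase, barriers from the reactant at its lowest located minimum; both levels on geometries from B3LYP-D3(BJ)/def2-SVP. From B3LYP-D3(BJ)/def2-SVP to B3LYP-D3(BJ)/def2-TZVP this step's barrier goes from 22.5 kcal/mol to 20.7 kcal/mol: by -1.8 kcal/mol. Of its class 578 steps are computed alike: for them that move has a median of -1.3 kcal/mol, and eight of ten lie between -2.1 kcal/mol and -0.7 kcal/mol: this step lies inside that span. The barrier at B3LYP-D3(BJ)/def2-SVP with the class's median added came within 0.8 kcal/mol of the barrier at B3LYP-D3(BJ)/def2-TZVP in eight of ten or more of these steps: allow for as much on a next step of the class. For this step too the sum came within the allowance: 21.2 kcal/mol, 0.5 kcal/mol from its barrier at B3LYP-D3(BJ)/def2-TZVP.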